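`CC(C)[C:8](=[CH2:7])[CH2:6][S:3][C:4]#[N:1]`

The reactant carries an isopropyl group on C8, and C8 is also the inner carbon of a terminal double bond whose methylene end is C7. The same C8 holds the methylene carbon C6, which is bonded to the sulfur S3. S3 in turn bears C4, the carbon of a cyano group, and the nitrogen of that group is N1. The change as drawn is `CC(C)[C:8](=[CH2:7])[CH2:6][S:3][C:4]#[N:1]>>CC(C)[C:8]([CH2:7][N:1]=[C:4]=[S:3])=[CH2:6]`. As drawn, from left to right, this step is a [3,3]-sigmatropic rearrangement of an allylic cyanate or thiocyanate to an isocyanate or isothiocyanate.

Reading across the two sides, N1-C7 forms and S3-C6 breaks. C8-C7 drops to a single bond and C6-C8 rises to a double bond. C4-S3 rises to a double bond and N1-C4 drops to a double bond. In the product N1 is bonded to C7 and C4, C4 carries S3 as well, and the isopropyl group is still on C8. At the saddle point the reacting atoms N1, C4, S3, C6, C8 and C7 form a ring of six atoms.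

The saddle point and the minima on both sides were optimised at B3LYP-D3(BJ)/def2-SVP, and every other level here is a single point on those geometries. How high is the barrier at the geometry's own level? How far does the figure differ at the other levels? And where does the product stand against the reactant at each of them? The level is B3LYP-D3(BJ)/def2-SVP in the gas phase, the energies are given in electronic energy and a barrier is counted from the reactant at its lowest located minimum, unless something else is named.

The first single point keeps the functional of the geometry and changes the basis set. Going from B3LYP-D3(BJ)/def2-SVP to B3LYP-D3(BJ)/6-31G(d)//B3LYP-D3(BJ)/def2-SVP, in electronic energy in the gas phase, moves the barrier, counted from the reactant at its lowest located minimum, by 0.9 kcal/mol: the two values count as about the same. The second changes the functional and keeps the basis set. Going from B3LYP-D3(BJ)/def2-SVP to ωB97X-D/def2-SVP//B3LYP-D3(BJ)/def2-SVP, in electronic energy in the gas phase, raises the barrier, counted from the reactant at its lowest located minimum, by 7.3 kcal/mol. The third retains that functional and takes another basis set. Going from B3LYP-D3(BJ)/def2-SVP to ωB97X-D/6-311+G(d,p)//B3LYP-D3(BJ)/def2-SVP, in electronic energy in the gas phase, raises the barrier, counted from the reactant at its lowest located minimum, by 7.4 kcal/mol. The last changes both functional and basis set. Going from B3LYP-D3(BJ)/def2-SVP to M06-2X/def2-TZVP//B3LYP-D3(BJ)/def2-SVP, in electronic energy in the gas phase, raises the barrier, counted from the reactant at its lowest located minimum, by 7.7 kcal/mol.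

Now the barriers themselves, in the same sequence. The reference is an 18.3 kcal/mol barrier above the reactant at its lowest located minimum, in electronic energy at B3LYP-D3(BJ)/def2-SVP in the gas phase. The first single point yields a 17.4 kcal/mol barrier above the reactant at its lowest located minimum, in electronic energy at B3LYP-D3(BJ)/6-31G(d)//B3LYP-D3(BJ)/def2-SVP in the gas phase. Next comes a 25.6 kcal/mol barrier above the reactant at its lowest located minimum, in electronic energy at ωB97X-D/def2-SVP//B3LYP-D3(BJ)/def2-SVP in the gas phase. The third single point returns a 25.7 kcal/mol barrier above the reactant at its lowest located minimum, in electronic energy at ωB97X-D/6-311+G(d,p)//B3LYP-D3(BJ)/def2-SVP in the gas phase. For the last, the computed figure is a 26.0 kcal/mol barrier above the reactant at its lowest located minimum, in electronic energy at M06-2X/def2-TZVP//B3LYP-D3(BJ)/def2-SVP in the gas phase.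

The two ends of the step remain, again in that sequence. The reference here is a reaction energy of -10.9 kcal/mol between the reactant and the product, each at its lowest located minimum, in electronic energy at B3LYP-D3(BJ)/def2-SVP in the gas phase. The first single point yields a reaction energy of -8.8 kcal/mol between the reactant and the product, each at its lowest located minimum, in electronic energy at B3LYP-D3(BJ)/6-31G(d)//B3LYP-D3(BJ)/def2-SVP in the gas phase. Next comes a reaction energy of -11.1 kcal/mol between the reactant and the product, each at its lowest located minimum, in electronic energy at ωB97X-D/def2-SVP//B3LYP-D3(BJ)/def2-SVP in the gas phase. The third single point returns a reaction energy of -7.0 kcal/mol between the reactant and the product, each at its lowest located minimum, in electronic energy at ωB97X-D/6-311+G(d,p)//B3LYP-D3(BJ)/def2-SVP in the gas phase. For the last, the computed figure is a reaction energy of -4.8 kcal/mol between the reactant and the product, each at its lowest located minimum, in electronic energy at M06-2X/def2-TZVP//B3LYP-D3(BJ)/def2-SVP in the gas phase.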